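`N#C[C:6]1=[CH:2][CH:1]=[CH:9]CC1.O=[N+]([O-])[C:7]#[C:3]C(F)(F)F>>N#C[C@:6]12CC[C@H:9]([CH:1]=[CH:2]1)[C:3](C(F)(F)F)=[C:7]2[N+](=O)[O-]`

`Cl[C:6]1=[CH:2][CH:1]=[CH:9]CC1.O=[N+]([O-])[C:7]#[C:3]C(F)(F)F>>O=[N+]([O-])[C:7]1=[C:3](C(F)(F)F)[C@H:9]2CC[C@:6]1(Cl)[CH:2]=[CH:1]2`

The two reactions shown share their class: either one, taken from left to right as drawn, is a Diels-Alder reaction with an alkyne as the dienophile.

The cyano member and the chloro member have the same alkyne on the left-hand side: C7-C3 is its triple bond, with the nitro group on C7 and the trifluoromethyl group on C3. Its partner in each member is a six-membered carbon ring with two double bonds, C6-C2 and C1-C9, joined by the single bond C2-C1. Two methylene carbons complete the ring between C9 and C6. The right-hand side of each member is one molecule. It has two bonds that the left-hand side lacks, C6-C7 and C9-C3. The double bonds C6-C2 and C1-C9 are gone: each of these atom pairs is joined by a single bond on the right. C2-C1, single on the left, is double on the right, and C7-C3, triple on the left, is double on the right. C6 and C9 are the two bridgeheads of a bicyclic frame with three bridges of two carbons each: C2 and C1, C7 and C3, and the two methylene carbons. The one group that is changed is the one on C6: a cyano group in the cyano member, a chloro group in the chloro member. On the left, C6 is one end of the diene; on the right, it is a bridgehead bonded to C7. On both sides, the group sits directly on this atom whose bonds change.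

Right-hand side less left-hand side, taken between the separate, relaxed molecules of the two sides: that is either member's reaction energy; the level B3LYP-D3(BJ)/def2-SVP and electronic energy are common to the four reaction energies; structures are not part of the comparison: reactants and products are the gas-phase ones in both media; a difference of 1.0 kcal/mol or less is too close to call; above that, the lower reaction energy is the more negative or less positive one. Taken in the gas phase, the reaction energy is -63.6 kcal/mol in the cyano member's case and -68.6 kcal/mol in the chloro member's: the chloro member is lower in reaction energy by 5.0 kcal/mol. The reaction energies in a conductor-like polarizable continuum model of toluene are -63.9 kcal/mol (the cyano member) and -68.9 kcal/mol (the chloro member); the two differ by 5.0 kcal/mol, with the chloro member the lower. On paper, the chloro member's reaction forwards and the cyano member's backwards add up to an exchange, whose energy is the chloro member's reaction energy less the cyano member's. The step from the gas phase to the conductor-like model of toluene changes the reaction energy of the cyano member by -0.3 kcal/mol and that of the chloro member by -0.3 kcal/mol; the difference is -5.0 kcal/mol both times: unchanged to the tenth. In this class, where 112 pairs of 157 reactions are counted, by size, reaction energies shift by 0.5 kcal/mol in the median and differences change by 0.2 kcal/mol; eight in ten differences change by no more than 0.4 kcal/mol; of 92 pairs with a lower member in the gas phase, that member is still the lower in the conductor-like model of toluene in 87, the other one in none, and the call is too close in 5; the pairs counted for the class include this pair. For a pair of the class that was not counted, carry the difference in the gas phase over unchanged; eight times out of ten the difference in the conductor-like model of toluene lies within 0.4 kcal/mol of that; the lower member stays the lower in 87 of 92 pairs that can be ranked; a difference changes by 0.2 kcal/mol in the median, a reaction energy on its own shifts by 0.5 kcal/mol: at least twice as much; whether the continuum model is right in itself, these counts do not say. In this pair the difference is the same to the tenth at both settings, within the rule's 0.4 kcal/mol; the ranking is the same both times: the chloro member lies lower in the gas phase and in the conductor-like model of toluene.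

How often such an estimate holds was counted on some computed cases of the class; for further cases it may hold less often.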